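`CC(C)[C:1]#[N+:4][O-:6].CS[C:9]#[C:2]C>>CS[c:9]1[c:1](C(C)C)[n:4][o:6][c:2]1C`

`CC(C)[C:1]#[N+:4][O-:6].C[C:2]#[C:9]Br>>CC(C)[c:1]1[n:4][o:6][c:2](C)[c:9]1Br`

Taken from left to right as drawn, each of the two reactions is a 1,3-dipolar cycloaddition of a nitrile oxide to an alkyne.

The two reactions differ at one place: C9 carries a methylthio group in the methylthio member and a bromine atom in the bromo member. On the left-hand side of each stand two molecules. One is the nitrile oxide, with an isopropyl group on C1, the triple bond C1-N4, a positive formal charge on N4 and a negative formal charge on O6. The other is the alkyne, with the triple bond C9-C2, a methyl group on C2 and the varied group on C9. On the right-hand side of each stands one molecule, an uncharged ring of five atoms: C1, N4, O6, C2 and C9. Two bonds form, C1-C9 and O6-C2, and they close this ring. No pair of bonded atoms is parted on the right-hand side; C1-N4 and C9-C2, triple on the left-hand side, are drawn as double bonds in the ring, and the formal charges on N4 and O6 are gone. The changed group sits directly on C9, an atom of both C1-C9 and C9-C2: at one end of the alkyne on the left-hand side, and on the ring between C1 and C2 on the right-hand side.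

Lower means more negative or less positive, and a lower member is named only where the two differ by more than 1.0 kcal/mol; neither the level nor the medium changes: each number is a reaction energy at B3LYP-D3(BJ)/def2-SVP in the gas phase; the same structures, optimised at B3LYP-D3(BJ)/def2-SVP, are used for both kinds of energy, and the harmonic frequencies come from that level; one definition serves both members: right-hand side less left-hand side, taken between the separate, relaxed molecules of the two sides; in the zero-point-corrected energy each molecule's electronic energy is raised by the zero-point energy of its harmonic vibrations.

For the reaction energy in electronic energy the calculation returns -81.9 kcal/mol for the methylthio member and -85.4 kcal/mol for the bromo member: a difference of 3.5 kcal/mol, and the bromo member lies lower.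

The methylthio member has a reaction energy of -77.7 kcal/mol in the zero-point-corrected energy, the bromo member one of -81.3 kcal/mol: a difference of 3.6 kcal/mol, and the bromo member lies lower.

On paper, the bromo member's reaction forwards and the methylthio member's backwards add up to an exchange, whose energy is the bromo member's reaction energy less the methylthio member's.

As the kind of energy changes, the methylthio member's reaction energy shifts by +4.2 kcal/mol, the bromo member's by +4.1 kcal/mol; the difference was -3.5 kcal/mol and becomes -3.6 kcal/mol: a change of 0.1 kcal/mol.

For this class the count runs over 245 pairs, which draw on 172 reactions: the median sizes are 4.8 kcal/mol for the shift of a reaction energy and 0.2 kcal/mol for the change of a difference; in eight pairs out of ten the change stays at 0.4 kcal/mol or less; a lower member can be named in electronic energy in 156 pairs: in the zero-point-corrected energy the same member is lower in 152, the other in none, and the call is too close in 4; the pairs counted for the class include this pair.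

Looking ahead to the next pair of this class, the difference in electronic energy is kept as the estimate in the zero-point-corrected energy, with 0.4 kcal/mol either way covering eight cases out of ten; the lower member stays the lower in 152 of 156 pairs that can be ranked; for a single reaction energy the median shift is 4.8 kcal/mol: at least twice a difference's 0.2 kcal/mol; the counts compare one setting with the other and give no verdict on the harmonic treatment.

Held against that rule, this pair's difference changes by 0.1 kcal/mol, within the rule's 0.4 kcal/mol; the bromo member stays the lower member, in electronic energy and in the zero-point-corrected energy.

How often such an estimate holds was counted on some computed cases of the class; for further cases it may hold less often.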